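I start at the reactant end of the path and read the structure as drawn. I write the whole step down: `C[S@@:6](=O)[O:1][CH2:4][C:9](c1ccco1)=[CH2:8]>>C[S@:6](=O)([CH2:8][C:9](c1ccco1)=[CH2:4])=[O:1]`. On the left, S6 carries a methyl group, a doubly bonded oxygen and O1. O1 is singly bonded to C4, a methylene carbon. C4 is joined to C9. C9 carries the furan ring and a double bond to C8, a methylene end. So C4, C9 and C8 make up a three-carbon unit, tied to sulfur through O1.

On the right, S6 carries the methyl group, two doubly bonded oxygens and C8. O1 stays on S6 and leaves C4. I commit to the list of changes from the drawing alone. C8-S6 forms. C4-O1 breaks. O1-S6 rises to a double bond. C9-C4 rises to a double bond. C8-C9 drops to a single bond. The furan ring and the methyl group are the same on both sides. S6, O1, C4, C9 and C8 are the reacting atoms, and they form a ring of five atoms at the transition state.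

The step drawn here, read from left to right, is a [2,3] rearrangement of an allyl sulfinate to an allyl sulfone.

Now I need numbers, and I fix their terms. What follows is electronic energy at B3LYP-D3(BJ)/def2-SVP in the gas phase wherever nothing else is named, with each barrier counted from the minimum at the reactant end of the path. Bond orders are Wiberg bond orders in the IAO basis.

I keep my eyes on the two drawn changes, C8-S6 and C4-O1. At 3% of the stretch of the path in which the bonds change the electronic energy at B3LYP-D3(BJ)/def2-SVP in the gas phase is 20.4 kcal/mol above the minimum at the reactant end of the path, with C8-S6 at 2.67 Å (bond order 0.05), C4-O1 at 1.53 Å (0.88).

Now the summit. Where does the transition state lie? The transition state lies at 38% of the stretch of the path in which the bonds change. And how far have the bond changes come there? Judged by how far the bond changes have come at the transition state, 47% on average (under 40% early, over 60% late), the transition state is central; the per cent of the stretch says where it lies on the way, which is another measure. How high is that summit? The climb comes out as a barrier in electronic energy above the minimum at the reactant end of the path at B3LYP-D3(BJ)/def2-SVP in the gas phase that comes to 37.8 kcal/mol. Beside it stands a barrier in electronic energy above the minimum at the reactant end of the path at ωB97M-V/def2-TZVP//B3LYP-D3(BJ)/def2-SVP in the gas phase that comes to 37.4 kcal/mol.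

Next, the timing. Do the two drawn bonds change together or one after the other? Along the path C4-O1 changes before C8-S6. Along the path the bonds change in one stage. Where on the stretch does each of the two reach its midpoint? C4-O1 is half changed at 31% of the stretch of the path in which the bonds change, and C8-S6 is half changed at 54% of that stretch. Which of the two has come further at the transition state? At the transition state, C8-S6 is less advanced than C4-O1.

I take one more reading of C8-S6 and C4-O1. At 76% of the stretch of the path in which the bonds change the electronic energy at B3LYP-D3(BJ)/def2-SVP in the gas phase is 26.1 kcal/mol above the minimum at the reactant end of the path, with C8-S6 at 2.17 Å (bond order 0.53), C4-O1 at 2.46 Å (0.07). At 76% of that stretch the path is not yet at its end: the energy there lies 21.1 kcal/mol above the minimum at the product end of the path. The calculation gives a reaction energy of 5.0 kcal/mol in electronic energy between the minima at the two ends of the path at B3LYP-D3(BJ)/def2-SVP in the gas phase. The def2-SVP basis is too small for the bonds of oxidised sulfur. With the geometries unchanged, a better level, ωB97M-V/def2-TZVP, gives this step a reaction energy of -10.2 kcal/mol. In electronic energy the step is therefore downhill, not uphill.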